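The bromo member: `CC(C)(Br)[C:9]#[CH:3].C[S:1][OH:4]>>CC(C)(Br)/[CH:9]=[CH:3]/[S@@:1](C)=[O:4]`. The 3-chlorophenyl member: `CC(C)(c1cccc(Cl)c1)[C:9]#[CH:3].C[S:1][OH:4]>>CC(C)(c1cccc(Cl)c1)/[CH:9]=[CH:3]/[S@:1](C)=[O:4]`.

As drawn, from left to right, either reaction is a syn addition of a sulfenic acid to an alkyne over five centres, giving the vinyl sulfoxide.

Single change between the two structures: the group on the carbon next to the alkyne, a bromine atom in the bromo member and a 3-chlorophenyl ring in the 3-chlorophenyl member. Everything else is common to both. That carbon also bears two methyl groups and is bonded to C9, the inner alkyne carbon. C3 is the terminal alkyne carbon and carries its own hydrogen. The other molecule is the same sulfenic acid in both reactions: a methyl group on S1, O4 bonded to S1, H4 on O4.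

Bond changes, the same for both members: C9-H4 forms, C3-S1 forms, O4-H4 breaks. The C9-C3 triple bond is drawn as a double bond in the product, and the sulfur-oxygen single bond of the acid is drawn as a double bond too.

Position of the changed group: it sits on no reacting atom. It is attached to the neighbour of C9, an atom that gains a bond. In the ring, the chlorine stands meta to the point of attachment, further off still.

Products: vinyl sulfoxides, with the methylsulfinyl group on C3 and the carbon bearing the changed group on C9, drawn trans across the double bond. H4 and S1 stand on the same side.

The numbers compared are electronic energies at B3LYP-D3(BJ)/def2-SVP; the energies in both media rest on the geometries optimised in the gas phase; no lower barrier is named where the two lie within 1.0 kcal/mol; a barrier means, for both members, the height above the separated molecules.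

The bromo member's barrier stands at 6.7 kcal/mol and the 3-chlorophenyl member's at 8.5 kcal/mol in the gas phase: the bromo member has the lower one, by 1.8 kcal/mol.

The barriers in a conductor-like polarizable continuum model of acetonitrile are 8.9 kcal/mol for the bromo member and 11.3 kcal/mol for the 3-chlorophenyl member; between the two lies a gap of 2.4 kcal/mol, the bromo member being the lower.

Going from the gas phase to the conductor-like model of acetonitrile, the barrier of the bromo member moves by +2.2 kcal/mol, that of the 3-chlorophenyl member by +2.8 kcal/mol; the gap, the 3-chlorophenyl member's barrier less the bromo member's, goes from +1.8 kcal/mol to +2.4 kcal/mol: a move of 0.6 kcal/mol.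

With 212 pairs of 169 reactions of this class counted, the same change of medium moves a barrier by 2.8 kcal/mol in the median and a pair's gap by 0.3 kcal/mol, sizes without sign; eight of ten gaps move by 0.8 kcal/mol or less; of the 99 pairs whose gap is called in the gas phase, the order is kept in the conductor-like model of acetonitrile by 84, turned round by none and too close to call for 15; this pair is among those counted.

If a further pair of this class is in question, the gap in the gas phase stands for the gap in the conductor-like model of acetonitrile, give or take 0.8 kcal/mol in eight cases of ten; the barriers themselves move at least twice as far: 2.8 kcal/mol in the median against 0.3 kcal/mol; the 0.8 kcal/mol comes from the spread of the gaps' moves and holds nothing of the error of the continuum model.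

Worked on this pair: a move of 0.6 kcal/mol, within the 0.8 kcal/mol that eight of ten keep; and the order stands: the lower barrier is the bromo member's in the gas phase and in the conductor-like model of acetonitrile.

How often such an estimate holds was counted on some computed cases of the class; for further cases it may hold less often.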